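Look at the groups around the reacting atoms in this reaction: `C[C:7](=[O:10])[C:4](C1CCCC1)=[C:9]=[O:1].[CH:2]#[CH:6]>>C[c:7]1[o:10][cH:2][cH:6][c:9](=[O:1])[c:4]1C1CCCC1`. C7 carries a methyl group and a double bond to O10. Its neighbour C4 carries the cyclopentyl group. C9 is the ketene carbon, with double bonds to C4 and to O1. The partner is bare acetylene, so C2 and C6 each carry only a hydrogen. The step drawn here, read from left to right, is a [4+2] cycloaddition of an alpha-oxoketene with an alkyne to a 4H-pyran-4-one. Two new bonds are drawn, O10-C2 and C9-C6. The product as drawn holds a six-membered ring with one oxygen in it.

How high should the barrier be? The forecaster reasoned that acetylene would be a poor partner with no polarizing substituent and a linear shape that must bend at both ends. Against this, the forecaster judged that the electron-poor ketene carbon would make the ketene unusually reactive. The forecaster thought that the methyl and cyclopentyl groups would donate mildly and slightly damp that reactivity. And the energy of the whole step? The forecaster reasoned that two pi bonds would be traded for two sigma bonds. It expected that the cumulated ketene arrangement would be relieved and that the conjugated product ring would release further energy.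

Now you can ask the calculation. The level is ωB97M-V/def2-TZVP//B3LYP-D3(BJ)/def2-SVP in the gas phase and the energies are given in electronic energy, unless something else is named; a barrier is counted from the separated molecules. Start with the bare saddle point, where you find a 25.1 kcal/mol barrier in electronic energy above the separated molecules at ωB97M-V/def2-TZVP//B3LYP-D3(BJ)/def2-SVP in the gas phase. The blind forecast of 29.0 kcal/mol for the barrier in electronic energy above the separated molecules at ωB97M-V/def2-TZVP//B3LYP-D3(BJ)/def2-SVP in the gas phase was 3.9 kcal/mol too high.

What happens as you add terms, one kind of energy at a time? Zero-point energy brings a 26.1 kcal/mol barrier in electronic energy with zero-point energy above the separated molecules at ωB97M-V/def2-TZVP//B3LYP-D3(BJ)/def2-SVP in the gas phase. The next rung is a 25.2 kcal/mol barrier in enthalpy above the separated molecules at ωB97M-V/def2-TZVP//B3LYP-D3(BJ)/def2-SVP in the gas phase. Then comes a 36.5 kcal/mol barrier in free energy (harmonic, 1 atm) above the separated molecules at ωB97M-V/def2-TZVP//B3LYP-D3(BJ)/def2-SVP in the gas phase. And the low modes? Their treatment brings a 36.6 kcal/mol barrier in free energy (low modes after Grimme, 1 atm) above the separated molecules at ωB97M-V/def2-TZVP//B3LYP-D3(BJ)/def2-SVP in the gas phase.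

One choice remains, the standard state. A standard state is the reference concentration or pressure at which every species in a free energy is taken to be present. Changing it in the harmonic treatment gives a 34.6 kcal/mol barrier in free energy (harmonic, 1 M) above the separated molecules at ωB97M-V/def2-TZVP//B3LYP-D3(BJ)/def2-SVP in the gas phase. With the low modes after Grimme, you get a 34.7 kcal/mol barrier in free energy (low modes after Grimme, 1 M) above the separated molecules at ωB97M-V/def2-TZVP//B3LYP-D3(BJ)/def2-SVP in the gas phase.

Where does the step lead? The path has a reaction energy of -56.1 kcal/mol in electronic energy between the minima at the two ends of the path at ωB97M-V/def2-TZVP//B3LYP-D3(BJ)/def2-SVP in the gas phase. The geometry level has a reaction energy of -62.4 kcal/mol in electronic energy between the minima at the two ends of the path at B3LYP-D3(BJ)/def2-SVP in the gas phase. The relaxed molecules give a reaction energy of -58.8 kcal/mol in electronic energy between the separate, relaxed molecules of the two sides at ωB97M-V/def2-TZVP//B3LYP-D3(BJ)/def2-SVP in the gas phase. The blind forecast of -57.0 kcal/mol for the reaction energy in electronic energy between the separate, relaxed molecules of the two sides at ωB97M-V/def2-TZVP//B3LYP-D3(BJ)/def2-SVP in the gas phase was 1.8 kcal/mol too high, which counts as a hit.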